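Look at what sits on and next to the reacting atoms in `COc1ccc([C:8]2=[CH:3][CH2:4]N(C)[CH2:5]2)cc1>>COc1ccc(-[c:8]2[cH:3][cH:4]n(C)[cH:5]2)cc1.[H][H]`. C8 carries a phenyl ring, and that phenyl ring bears a methoxy group at the para position. C3, the partner of C8 in the ring double bond, carries one hydrogen and no other group. C5 and C4 are the two ring methylene carbons, and each of them is bonded to the ring nitrogen, which carries a methyl group. The nitrogen therefore stands next to both carbons that give up a hydrogen. What else lies beside them? C5 is also bonded to C8, the carbon with the aryl group, and C4 is also bonded to C3, the carbon with the lone hydrogen. Of the two hydrogens on each methylene carbon, the one that leaves is called H5 on C5 and H4 on C4. The ring of the reactant has five atoms: C8, C3, C4, the nitrogen and C5.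

The step drawn here, read from left to right, is a loss of dihydrogen from a five-membered ring (a 1,4-elimination across the ring).

So what has to change? Two bonds break, H4-C4 and C5-H5, and one bond forms, H4-H5. Does either hydrogen move to another carbon? No: H4 and H5 each leave their carbon and join each other, and the pair departs as dihydrogen, the second product. Now follow the ring. C4-C3 rises to a double bond. C8-C5 rises to a double bond. C3-C8 drops to a single bond. The organic product is `COc1ccc(-c2ccn(C)c2)cc1`, a pyrrole ring with the aryl group attached.

Which bonds stay as drawn? Both bonds from the nitrogen to the ring carbons stay, and so do the bond from the nitrogen to its methyl group and the bond from C8 to the phenyl ring. Read round the product ring and you find C5 with one hydrogen, C8 with the aryl group, C3 with one hydrogen, C4 with one hydrogen, and the nitrogen with its methyl group.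

A bond's progress is the share made of its change in Wiberg bond order from end to end of the path; the energies, electronic, in the gas phase, at B3LYP-D3(BJ)/def2-SVP, count from the minimum at the reactant end of the path. 46.0 kcal/mol up to the saddle point, +3.9 kcal/mol from end to end of the path. At the saddle point H4-H5 measures 1.12 Å (bond order 0.40), H4-C4 measures 1.52 Å (bond order 0.47) and C5-H5 measures 1.49 Å (bond order 0.49). On the mean the three forming and breaking bonds have come 45% of their way at the saddle point; the 128 steps of its class computed alike show a median of 47%, eight of ten between 45% and 55%: this step lies at the lower edge of that span, within a point of its end. Halved at the median of their reaction energies, +10.1 kcal/mol, these steps show a median of 45% at the saddle points of the less uphill half and of 48% in the other half: in this class the bonds have come less far at the saddle points of the less uphill steps; this step is of the less uphill half. Its class beside two others computed alike, in the order of their median reaction energies; each gives that median and the median of how far the bonds have come at the saddle points: 222 steps of the kind a diimide reduction of an alkene: -71.4 kcal/mol, 21%; 614 steps of the kind a hetero-Diels-Alder reaction of a diene with a heterodienophile: -15.4 kcal/mol, 43%; this step's own class, 128 steps: +10.1 kcal/mol, 47%. On a next step of this step's class allow for 8 points to either side of the class's median: eight of ten or more of its steps lie within that; less far the less uphill that next step is.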